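`c1ccc(C[C@H]2C[C@H:1]3[CH:8]=[CH:9][C@@H:5]2[N:4]=[N:7]3)cc1`

Trust nothing that cannot be read off the drawing, and begin there. C1 carries one hydrogen and has three neighbours: N7, the alkene carbon C8 and a ring methylene group. C5 also carries one hydrogen, and its neighbours are N4, the alkene carbon C9 and the ring carbon that bears the benzyl group. N7 and N4 are joined to each other by a double bond, and so are C8 and C9. The two ends of the nitrogen bridge therefore differ in their surroundings: the methylene group stands next to C1, the benzyl-bearing carbon next to C5. The drawn reaction is `c1ccc(C[C@H]2C[C@H:1]3[CH:8]=[CH:9][C@@H:5]2[N:4]=[N:7]3)cc1>>c1ccc(C[C@H]2C[CH:1]=[CH:8][CH:9]=[CH:5]2)cc1.[N:7]#[N:4]`. As drawn, from left to right, this step is a retro-Diels-Alder loss of dinitrogen from the bicyclic adduct of an azine and an alkene.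

Compare the two sides, atom by atom. C1-N7 and N4-C5 are drawn on the left and absent on the right: these two bonds break, and N7 and N4 leave as `N#N`. C1-C8 rises to a double bond, and so does C5-C9, while C9-C8 drops to a single bond in `C1=CC[C@H](Cc2ccccc2)C=C1`; N4-N7 rises to a triple bond. The benzyl group stays on its ring carbon.

Energies and lengths have to come from the calculation. For those, barriers are counted from the minimum at the reactant end of the path; unless something else is named they are given in electronic energy, in the gas phase, at B3LYP-D3(BJ)/def2-SVP. The bond orders are of Wiberg's kind, in the IAO basis.

Take the two bonds that must go. What lengths and bond orders do C1-N7 and N4-C5 have close to the reactant end? The point at 1% of the stretch of the path in which the bonds change has an electronic energy at B3LYP-D3(BJ)/def2-SVP in the gas phase of 1.1 kcal/mol above the minimum at the reactant end of the path, with 1.57 Å for C1-N7 (bond order 0.88), 1.59 Å for N4-C5 (0.87).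

Now the saddle point. Where does the transition state lie? The transition state is reached at 25% of the stretch of the path in which the bonds change. How high does it stand? The calculation gives a barrier of 6.5 kcal/mol above the minimum at the reactant end of the path, in electronic energy at B3LYP-D3(BJ)/def2-SVP in the gas phase. Beside it stands a barrier of 9.8 kcal/mol above the minimum at the reactant end of the path, in electronic energy at ωB97M-V/def2-TZVP//B3LYP-D3(BJ)/def2-SVP in the gas phase.

Two breaking bonds invite the next challenge. Do C1-N7 and N4-C5 go one after the other, or in the same motion? Along the path N4-C5 and C1-N7 change together. Along the path the bonds change in one stage. Is either of them further along at the transition state? At the transition state, N4-C5 and C1-N7 are about equally far along. And how much of the change in bond order is done there? The two breaking bonds have made 36% of their change in bond order at the transition state, on average: by that measure (under 40% early, over 60% late) it is early; where it lies on the way, in per cent of the stretch, is another measure. At what place in the stretch does each bond pass the midpoint of its change? C1-N7 reaches half of its change at 34% of the stretch of the path in which the bonds change, and N4-C5 reaches half of its change at 34% of that stretch.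

One check remains. What is left of C1-N7 and N4-C5 towards the close of the stretch? The point at 96% of the stretch of the path in which the bonds change has an electronic energy at B3LYP-D3(BJ)/def2-SVP in the gas phase of 24.3 kcal/mol below the minimum at the reactant end of the path, with 2.53 Å for C1-N7 (bond order 0.05), 2.48 Å for N4-C5 (0.06). The point at 96% of that stretch is not the path's end: its energy stands 13.5 kcal/mol above the minimum at the product end of the path. For the whole step there is a reaction energy between the minima at the two ends of the path, in electronic energy at B3LYP-D3(BJ)/def2-SVP in the gas phase that comes to -37.8 kcal/mol.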